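In `C/[N:1]=[CH:3]/[C:7](Br)=[CH:8]\[O:4][C:2](C)=O>>C[N:1](/[CH:3]=[C:7](/Br)[CH:8]=[O:4])[C:2](C)=O`, N1-C2 forms. In the same step, O4-C2 breaks. The step drawn here, read from left to right, is a 1,5-shift of an acyl group from oxygen to nitrogen. The reactant is an open chain. At one end, N1 carries a methyl group and is double-bonded to C3, a carbon bearing one hydrogen. C3 is joined by a single bond to C7, which bears the bromine and is double-bonded to C8. C8 bears one hydrogen and is singly bonded to O4, the ester oxygen of an acetate, whose carbonyl carbon C2 carries its own oxygen and a methyl group. The acyl carbon C2 passes from O4 to N1, and N1 becomes an amide nitrogen with three single bonds, to its methyl group, to C2 and to C3. Along the chain, N1-C3 drops to a single bond and C3-C7 rises to a double bond. C7-C8 drops to a single bond and C8-O4 rises to a double bond, which makes C8 the carbon of an aldehyde.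

One level serves throughout, B3LYP-D3(BJ)/def2-SVP, and the energies are electronic; each barrier stands above the reactant at its lowest located minimum; every structure stays as optimised in the gas phase; a solvent model changes the energy alone. This step's barrier stands at 12.5 kcal/mol in the gas phase and at 11.5 kcal/mol in a conductor-like polarizable continuum model of acetonitrile; that makes a shift of -1.0 kcal/mol. With 155 steps of this class counted, the shifts centre on a median of -1.8 kcal/mol, with eight of ten inside -2.9 kcal/mol to -0.5 kcal/mol; this step, itself counted, lies within that span. When a further step of the class is taken up, its barrier in the gas phase less 1.8 kcal/mol stands for the one in the conductor-like model of acetonitrile, the margin being 1.3 kcal/mol, the farthest that the span runs from its median; the margin is as wide as the shift scatters in the class and says nothing of a model's accuracy; at 1.3 kcal/mol the margin is over half of the median's 1.8 kcal/mol: the rule says which way the barrier shifts rather than how far. With this step's own numbers the rule reads 12.5 kcal/mol less 1.8 kcal/mol, or 10.7 kcal/mol; computed in the conductor-like model of acetonitrile, the barrier is 11.5 kcal/mol; the two lie 0.8 kcal/mol apart, inside the margin; without the 1.8 kcal/mol of the rule the gap is 1.0 kcal/mol.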